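Question: how high is the barrier of the step `O=[N+]([O-])/[CH:7]=[CH:5]/[CH:2]=[CH2:6].C[C:1](C)=[CH:3]C(=O)C(F)(F)F>>C[C:1]1(C)[CH2:6][CH:2]=[CH:5][C@@H:7]([N+](=O)[O-])[C@H:3]1C(=O)C(F)(F)F`, and how many numbers can that barrier be quoted as?

Two bonds form, C6-C1 and C7-C3. In the same step C2-C5 rises to a double bond, and C6-C2, C5-C7 and C1-C3 each drop to a single bond. The chain of carbons C7, C5, C2 and C6 thus comes to bridge C1 and C3. The product carries a six-membered ring, with the nitro group on C7, the trifluoroacetyl group on C3 and two methyl groups on C1. The step drawn here, read from left to right, is a Diels-Alder reaction.

How high does the saddle point between these two ends stand? In which kind of energy, and counted from where?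

What follows is electronic energy at ωB97M-V/def2-TZVP on geometries from B3LYP-D3(BJ)/def2-SVP in the gas phase, with each barrier counted from the separated molecules, wherever nothing else is named. For this saddle point the calculation gives a barrier of 21.7 kcal/mol at ωB97M-V/def2-TZVP//B3LYP-D3(BJ)/def2-SVP in the gas phase, in electronic energy, above the separated molecules.

From here the kinds of energy go one by one. Zero-point energy is the vibrational energy that every molecule retains in its lowest vibrational state. Next in line stands a barrier of 23.8 kcal/mol at ωB97M-V/def2-TZVP//B3LYP-D3(BJ)/def2-SVP in the gas phase, in electronic energy with zero-point energy, above the separated molecules. Enthalpy comes next, with a barrier of 22.7 kcal/mol at ωB97M-V/def2-TZVP//B3LYP-D3(BJ)/def2-SVP in the gas phase, in enthalpy, above the separated molecules. Free energy brings a barrier of 39.2 kcal/mol at ωB97M-V/def2-TZVP//B3LYP-D3(BJ)/def2-SVP in the gas phase, in free energy (harmonic, 1 atm), above the separated molecules. The treatment of the low modes brings a barrier of 39.4 kcal/mol at ωB97M-V/def2-TZVP//B3LYP-D3(BJ)/def2-SVP in the gas phase, in free energy (low modes after Grimme, 1 atm), above the separated molecules. The standard state is the remaining choice, and it brings a barrier of 37.3 kcal/mol at ωB97M-V/def2-TZVP//B3LYP-D3(BJ)/def2-SVP in the gas phase, in free energy (harmonic, 1 M), above the separated molecules. With the low modes treated as well, the count stands at a barrier of 37.5 kcal/mol at ωB97M-V/def2-TZVP//B3LYP-D3(BJ)/def2-SVP in the gas phase, in free energy (low modes after Grimme, 1 M), above the separated molecules.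

From where is the barrier counted? Every value so far starts from the separated molecules. The other zero is the complex that the two molecules form. From that complex the step faces a barrier of 24.2 kcal/mol at ωB97M-V/def2-TZVP//B3LYP-D3(BJ)/def2-SVP in the gas phase, in electronic energy, above the complex of the two partners. In free energy the same zero brings a barrier of 30.9 kcal/mol at ωB97M-V/def2-TZVP//B3LYP-D3(BJ)/def2-SVP in the gas phase, in free energy (harmonic, 1 atm), above the complex of the two partners.

How far apart do the two zeros lie? Counted from the complex of the two partners the barrier in electronic energy at B3LYP-D3(BJ)/def2-SVP in the gas phase is 4.3 kcal/mol higher than counted from the separated molecules. Keep basis-set superposition in mind: with a double-zeta basis, partners that sit close use each other's basis functions, so the complex and the saddle point both come out a few kcal/mol too low relative to the separated molecules.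

Where does the step lead? The step has a -33.3 kcal/mol reaction energy at B3LYP-D3(BJ)/def2-SVP in the gas phase, in electronic energy, between the minima at the two ends of the path. The path shows a -37.9 kcal/mol reaction energy at ωB97M-V/def2-TZVP//B3LYP-D3(BJ)/def2-SVP in the gas phase, in electronic energy, between the minima at the two ends of the path.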